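A forecaster seeing `CC[C:9]#[N+:4][O-:2].CS/[CH:6]=[CH:8]/C>>CC[C:9]1=[N:4][O:2][C@H:8](C)[C@H:6]1SC` would look first to the groups around the reacting atoms.

The step drawn here, read from left to right, is a 1,3-dipolar cycloaddition of a nitrile oxide to an alkene. Partner A is `CC[C:9]#[N+:4][O-:2]`, which bears O2, N4 and C9, and partner B is `C/[CH:8]=[CH:6]/SC`, which bears C6 and C8.

What can be read off the drawing? Partner A has an ethyl group on C9, and its chain runs from C9 through N4 to O2, with a positive charge drawn on N4 and a negative charge on O2. Partner B has a methylthio group on C6, a methyl group on C8 and a double bond between those two carbons. Two new bonds form, C9-C6 and O2-C8, so a ring of five atoms closes: C9, N4, O2, C8 and C6. The C6-C8 bond drops to a single bond, and C9-N4 is drawn as a double bond in the ring.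

What should the groups do to the height of the climb? The forecaster reasoned that the lone pairs on sulfur should enrich the double bond and make C8 the more nucleophilic carbon. It reasoned that C6 would best carry any developing electron deficiency because sulfur sits directly on it. The forecaster judged the pairing of C9 with C6 and of O2 with C8 to be the less natural one. The forecaster concluded that the barrier above the complex of the two partners should be somewhat above that of the opposite orientation.

What should the saddle point look like? The forecaster reasoned that the carbon end of partner A would interact more strongly because it would be the more polarizable terminus. It expected sulfur on C6 to stabilize the partial bonding at that carbon further. The forecaster concluded that C9-C6 should be the shorter contact and O2-C8 noticeably longer. The forecaster argued that a strongly exothermic closure should put the transition state early on the path. It reasoned that both new bonds would remain far longer than their final values.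

Now to the calculation, and to the form of the path. The path runs in one stage, and the saddle point has a single imaginary frequency of 441i cm-1. The motion across it is shared between two contacts: of the stretching of the two forming bonds in the imaginary mode, C9-C6 makes up 66%.

How long are those contacts? The optimised structure has C9-C6 measuring 2.18 Å at the transition state. The forecast of 2.15 Å for C9-C6 came out 0.03 Å too short, which counts as a hit. The oxygen side of the ring has O2-C8 measuring 2.32 Å. The forecast of 2.40 Å for O2-C8 came out 0.08 Å too long, which counts as a hit. The product supplies the yardstick, with C9-C6 measuring 1.51 Å at the product end of the path and O2-C8 measuring 1.45 Å.

Next comes the question of bonding. The bond orders are of Wiberg's kind, in the IAO basis and the charges are IAO charges, at B3LYP-D3(BJ)/def2-SVP. The saddle point carries a bond order of 0.31 for C9-C6 at the transition state and a bond order of 0.23 for O2-C8. Among the bonds already present, the same structure has a bond order of 2.10 for C9-N4, a bond order of 1.58 for C6-C8 and a bond order of 1.36 for N4-O2. C9-C6 has covered 31% of the way to its product bond order, and O2-C8 has covered 25% of the way to its product bond order. On average the two forming bonds stand at 28% of their change in bond order. The blind forecast that the transition state would be early holds: the saddle point is early.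

Which way do electrons move between the partners? The frontier levels to compare are the HOMO of partner B at -5.6 eV at B3LYP-D3(BJ)/def2-SVP and the LUMO of partner A at 0.6 eV at B3LYP-D3(BJ)/def2-SVP. The gap from the HOMO of partner B to the LUMO of partner A at B3LYP-D3(BJ)/def2-SVP, 6.2 eV, is smaller than the gap from the HOMO of partner A to the LUMO of partner B at B3LYP-D3(BJ)/def2-SVP, 7.3 eV. At the saddle point, partner A has taken up 0.06 e of charge at the transition state, and partner B has given up 0.06 e of charge at the transition state.

What does it cost to bring the two partners into that shape? Unless something else is named, an energy here is an electronic energy at ωB97M-V/def2-TZVP on geometries from B3LYP-D3(BJ)/def2-SVP in the gas phase and a barrier is counted from the complex of the two partners. Reshaping each molecule has its price, and their contact pays part of it back: the 21.1 kcal/mol of electronic energy to distort partner A, the 6.8 kcal/mol of electronic energy to distort partner B and the electronic interaction energy of -18.1 kcal/mol between them add up to the barrier of 9.8 kcal/mol in electronic energy above the separated molecules at B3LYP-D3(BJ)/def2-SVP in the gas phase.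

How do the two ends of the path compare? The step as a whole comes to a reaction energy of -44.2 kcal/mol in electronic energy between the minima at the two ends of the path at ωB97M-V/def2-TZVP//B3LYP-D3(BJ)/def2-SVP in the gas phase.

That leaves the height of the climb from the complex. The calculation puts it at a barrier of 20.9 kcal/mol in electronic energy above the complex of the two partners at ωB97M-V/def2-TZVP//B3LYP-D3(BJ)/def2-SVP in the gas phase. The blind forecast of 14.0 kcal/mol for the barrier in electronic energy above the complex of the two partners at ωB97M-V/def2-TZVP//B3LYP-D3(BJ)/def2-SVP in the gas phase came out 6.9 kcal/mol too low.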